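What has to happen to the bonds in `C=[C:7]1[O:6][C:3](=O)[C@:2]1(C)C(=O)C(F)(F)F>>C=[C:7]=[C:2](C)C(=O)C(F)(F)F.O=[C:3]=[O:6]`, and what does the barrier of this step come to?

C2-C3 and O6-C7 are the two bonds that break, and C2-C7 and C3-O6, both single in the reactant, each rise to a double bond. The step drawn here, read from left to right, is a loss of carbon dioxide from a 4-alkylidene beta-lactone to an allene.

Now to the molecules. The reactant `C=[C:7]1[O:6][C:3](=O)[C@:2]1(C)C(=O)C(F)(F)F` is built on a four-membered ring that contains one oxygen atom. Round that ring, C2 is joined to C3, C3 to O6, O6 to C7, and C7 back to C2. C3 is the carbonyl carbon of the lactone, with its second oxygen held by a double bond outside the ring. C7 carries a methylene end, also by a double bond outside the ring. C2 bears no hydrogen: it is a stereocentre whose two substituents are a methyl group and a ketone carbonyl, and that carbonyl carries a trifluoromethyl group.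

Two molecules stand on the right. In `C=[C:7]=[C:2](C)C(=O)C(F)(F)F`, C7 has two double bonds, one to the methylene carbon and one to C2, and C2 bears the methyl group and the ketone carbonyl. In `O=[C:3]=[O:6]`, C3 has two double bonds to oxygen, one of them to O6.

The two barriers are taken from the reactant at its lowest located minimum; one level serves throughout, B3LYP-D3(BJ)/def2-SVP, for geometries and harmonic frequencies too; free energies are for an ideal gas at 1 atm, 298.15 K; in this class one molecule passes through the saddle point. A Gibbs free energy of activation adds to the electronic barrier the changes in zero-point energy, thermal enthalpy and, times minus the temperature, entropy. -3.6 kcal/mol: that is the correction of this step, whose barrier is 40.6 kcal/mol in electronic energy and 37.0 kcal/mol in free energy. The entropy term alone comes to -1.1 kcal/mol: a single molecule keeps its translation and nearly all its rotation on the way to the saddle point. Over 60 counted steps of the class: a median correction of -3.9 kcal/mol, -4.5 kcal/mol to -3.1 kcal/mol for four in five; this step's correction lies inside that range. To estimate a further step of this class, take 3.9 kcal/mol off its electronic barrier and expect to be within 0.8 kcal/mol, as for at least four in five counted steps. What the median correction gives here, 36.7 kcal/mol, misses the computed 37.0 kcal/mol by 0.3 kcal/mol: inside the margin.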